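The bonds to be made in `CC[C:6](C)=[N+:8]=[N-:2].C[C:4]#[C:3]C(F)(F)F>>CC[C@@:6]1(C)[N:8]=[N:2][C:4](C)=[C:3]1C(F)(F)F` are C6-C3 and N2-C4; none has to be broken. As drawn, from left to right, this step is a 1,3-dipolar cycloaddition of a diazo compound to an alkyne. The diazo compound is `CC[C:6](C)=[N+:8]=[N-:2]`: its chain of three atoms runs from C6 through N8 to N2, with a formal positive charge on N8 and a formal negative charge on N2. C6, the carbon end of that chain, bears a methyl group and an ethyl group. The alkyne is `C[C:4]#[C:3]C(F)(F)F`, with two different ends: C4 bears a methyl group and C3 a trifluoromethyl group. As drawn, the carbon end of the diazo compound joins the alkyne carbon with the trifluoromethyl group, and the terminal nitrogen joins the alkyne carbon with the methyl group. C6-N8 drops to a single bond, and the triple bond C3-C4 becomes a double bond. The product `CC[C@@:6]1(C)[N:8]=[N:2][C:4](C)=[C:3]1C(F)(F)F` is a five-membered ring with no formal charges, and C6 is now a stereocentre bearing methyl, ethyl, N8 and C3. Gas phase, electronic energies, barriers from the complex of the two partners; the geometries come from B3LYP-D3(BJ)/def2-SVP. From B3LYP-D3(BJ)/def2-SVP to B3LYP-D3(BJ)/def2-TZVP this step's barrier goes from 11.6 kcal/mol to 12.5 kcal/mol: by +0.9 kcal/mol. The moves of 54 steps computed alike in its class have the median +0.7 kcal/mol; eight of ten of those steps lie between 0.0 kcal/mol and +1.2 kcal/mol: this step lies inside that span. The class's median added to the barrier at B3LYP-D3(BJ)/def2-SVP estimates the barrier at B3LYP-D3(BJ)/def2-TZVP for a next step computed alike, 0.7 kcal/mol being the allowance: in eight of ten cases or more a counted step stayed within the allowance. Left as they are, this step's two barriers are 0.9 kcal/mol apart; once the median is added the distance is 0.2 kcal/mol (the sum: 12.3 kcal/mol): within the allowance. This step is itself among the 54 steps counted.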